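Start at the reactant end of the path, before any bond has started to change. The step as drawn is `Fc1cc(F)cc([C@H:8]2[CH:7]=[CH:4][O:3]2)c1>>Fc1cc(F)cc(/[CH:8]=[CH:7]/[CH:4]=[O:3])c1`. The step drawn here, read from left to right, is a four-electron ring opening of a 2H-oxete.

Note to self: read the left side atom by atom. The reactant holds a four-membered ring made of one oxygen and three carbons. Going round it, O3 is joined to C4 and to C8, C4 is joined to C7 by the drawn double bond, and C7 is joined to C8, which closes the ring back onto O3. O3 carries nothing beyond its two ring neighbours. C4 and C7 each carry one hydrogen. C8 is the one saturated ring carbon: it carries one hydrogen and a phenyl ring, and it is drawn as a stereocentre. That phenyl ring has two fluorines, each meta to the carbon attached to C8. So the one substituent on the ring of the reacting atoms stands on C8, and no fluorine sits on a reacting atom.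

Now the right side. The product is an open chain with no four-membered ring left. O3 is a carbonyl oxygen at the end of the chain, doubly bonded to C4. C4 carries its hydrogen and is singly bonded to C7, and C7 is doubly bonded to C8. That makes it an unsaturated aldehyde, with the difluorinated phenyl ring at the C8 end of the chain. The new carbon-carbon double bond is drawn trans: C4 on C7 and the phenyl ring on C8 stand on opposite sides of it. The stereocentre at C8 is gone from the drawing.

What has to change between the two ends? O3-C8 breaks: this is the one bond lost, and it opens the ring. O3-C4 rises to a double bond. C7-C8 rises to a double bond. C4-C7 drops to a single bond. All four bonds of the ring are involved, and no bond forms between atoms that were apart. C8 goes from four neighbours to three and O3 from two to one, while C4 and C7 keep three each. The hydrogens all stay where they are, one each on C4, C7 and C8.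

At B3LYP-D3(BJ)/def2-SVP in the gas phase: electronic energies, counted from the minimum at the reactant end of the path; a bond's progress is the share made of its change in Wiberg bond order between the path's two ends. 17.9 kcal/mol is the barrier, -32.4 kcal/mol the reaction energy. The saddle point has O3-C8 at 1.97 Å (bond order 0.51). The 209 steps of its class, computed alike, have a median of 48% for how far the breaking bond has come at the saddle point, and eight of ten lie between 45% and 57%; here it is 48%: this step lies inside that span. Halved at the median of their reaction energies, -27.6 kcal/mol, these steps show a median of 48% at the saddle points of the more downhill half and of 50% in the other half: 2 points apart, the more downhill half the less far along, but step by step the tie is weak (a correlation of +0.23 between reaction energy and progress; under +0.50): in this class the two halves do not part clearly; this step is of the more downhill half. Beside two other classes computed alike, from the most downhill on, each with its median reaction energy and the median of how far the bonds have come at its saddle points: a 1,3-dipolar cycloaddition of a nitrile ylide to an alkyne, 46 steps: -91.5 kcal/mol, 16%; this step's class, 209 steps: -27.6 kcal/mol, 48%; a loss of carbon dioxide from a 1,3,4-oxathiazol-2-one to a nitrile sulfide, 44 steps: +8.6 kcal/mol, 62%. Within 9 points of the median of this step's class: there lie eight of ten or more of its steps, and so much a next step of the class has to allow for.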